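In `Clc1ccc([CH:9]=[N+:8]=[N-:4])cc1.CS[C:1]#[C:5]C>>CS[C:1]1=[C:5](C)[N:4]=[N:8][C@H:9]1c1ccc(Cl)cc1`, two bonds have to be made: C9-C1 forms between the diazo carbon and the alkyne carbon that bears the methylthio group, and N4-C5 forms between the terminal nitrogen and the alkyne carbon that bears the methyl group. What has to give way for them? C9-N8 drops to a single bond, and C1-C5 drops to a double bond. No atom leaves either molecule, and the product holds a ring of five atoms: C1, C5, N4, N8 and C9. The step drawn here, read from left to right, is a 1,3-dipolar cycloaddition of a diazo compound to an alkyne.

The saddle point and the minima on both sides were optimised at B3LYP-D3(BJ)/def2-SVP, and at the saddle point the reacting atoms form a ring of five atoms. Every other level named here is a single point on those structures. How high is the barrier, what is the reaction energy, and how much of each number belongs to the level? Unless something else is named, barriers are counted from the separated molecules and given in electronic energy, in the gas phase, at B3LYP-D3(BJ)/def2-SVP.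

At the level of the optimisation, the calculation finds a barrier of 11.9 kcal/mol at B3LYP-D3(BJ)/def2-SVP in the gas phase, in electronic energy, above the separated molecules. The step as a whole comes to a reaction energy of -51.6 kcal/mol at B3LYP-D3(BJ)/def2-SVP in the gas phase, in electronic energy, between the separate, relaxed molecules of the two sides.

What does an exchange of the basis set alone do to these numbers? Keeping the functional, the saddle point carries a barrier of 10.5 kcal/mol at B3LYP-D3(BJ)/6-31G(d)//B3LYP-D3(BJ)/def2-SVP in the gas phase, in electronic energy, above the separated molecules. The two sides of the step stand apart by a reaction energy of -55.3 kcal/mol at B3LYP-D3(BJ)/6-31G(d)//B3LYP-D3(BJ)/def2-SVP in the gas phase, in electronic energy, between the separate, relaxed molecules of the two sides. In electronic energy in the gas phase, the change from B3LYP-D3(BJ)/def2-SVP to B3LYP-D3(BJ)/6-31G(d)//B3LYP-D3(BJ)/def2-SVP lowers the barrier, counted from the separated molecules, by 1.4 kcal/mol.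

And an exchange of the functional alone? With the basis set of the optimisation, the computed step has a barrier of 16.1 kcal/mol at ωB97X-D/def2-SVP//B3LYP-D3(BJ)/def2-SVP in the gas phase, in electronic energy, above the separated molecules. Its two sides are separated by a reaction energy of -57.0 kcal/mol at ωB97X-D/def2-SVP//B3LYP-D3(BJ)/def2-SVP in the gas phase, in electronic energy, between the separate, relaxed molecules of the two sides. In electronic energy in the gas phase, the change from B3LYP-D3(BJ)/def2-SVP to ωB97X-D/def2-SVP//B3LYP-D3(BJ)/def2-SVP raises the barrier, counted from the separated molecules, by 4.2 kcal/mol.

Three levels remain, and they share one basis set. What does each of them say? The first of the three yields a barrier of 13.7 kcal/mol at PBE0-D3(BJ)/def2-TZVP//B3LYP-D3(BJ)/def2-SVP in the gas phase, in electronic energy, above the separated molecules. For the whole step it yields a reaction energy of -56.1 kcal/mol at PBE0-D3(BJ)/def2-TZVP//B3LYP-D3(BJ)/def2-SVP in the gas phase, in electronic energy, between the separate, relaxed molecules of the two sides. In electronic energy in the gas phase, the change from B3LYP-D3(BJ)/def2-SVP to PBE0-D3(BJ)/def2-TZVP//B3LYP-D3(BJ)/def2-SVP raises the barrier, counted from the separated molecules, by 1.8 kcal/mol.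

The second brings a barrier of 18.1 kcal/mol at M06-2X/def2-TZVP//B3LYP-D3(BJ)/def2-SVP in the gas phase, in electronic energy, above the separated molecules. Beside that barrier stands a reaction energy of -48.3 kcal/mol at M06-2X/def2-TZVP//B3LYP-D3(BJ)/def2-SVP in the gas phase, in electronic energy, between the separate, relaxed molecules of the two sides. In electronic energy in the gas phase, the change from B3LYP-D3(BJ)/def2-SVP to M06-2X/def2-TZVP//B3LYP-D3(BJ)/def2-SVP raises the barrier, counted from the separated molecules, by 6.2 kcal/mol.

The third remains to be checked, and it comes out with a barrier of 15.6 kcal/mol at ωB97M-V/def2-TZVP//B3LYP-D3(BJ)/def2-SVP in the gas phase, in electronic energy, above the separated molecules. Its figure for the whole step is a reaction energy of -54.6 kcal/mol at ωB97M-V/def2-TZVP//B3LYP-D3(BJ)/def2-SVP in the gas phase, in electronic energy, between the separate, relaxed molecules of the two sides. In electronic energy in the gas phase, the change from B3LYP-D3(BJ)/def2-SVP to ωB97M-V/def2-TZVP//B3LYP-D3(BJ)/def2-SVP raises the barrier, counted from the separated molecules, by 3.7 kcal/mol.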